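Which bonds have to be made and which broken in `C[N-:5][N+:4]#[C:1]C(F)(F)F.CO/[CH:9]=[CH:6]/C>>CO[C@@H:9]1[C:1](C(F)(F)F)=[N:4][N:5](C)[C@H:6]1C`? The step drawn here, read from left to right, is a 1,3-dipolar cycloaddition of a nitrile imine to an alkene. You need two new bonds, C1-C9 and N5-C6, and no bond breaks outright. What are the two molecules on the left? One is the nitrile imine: a chain of C1, N4 and N5, with a triple bond between C1 and N4, a positive formal charge on N4 and a negative one on N5. C1 carries a trifluoromethyl group and N5 a methyl group. The other is the alkene, with a double bond between C9 and C6, each carbon bearing one hydrogen. C9 carries a methoxy group, C6 a methyl group, and you see these two groups drawn on opposite sides of the double bond. And on the right? One molecule, a five-membered ring of C1, N4, N5, C6 and C9, with no formal charge on any atom. C1-N4 is a double bond there, and C9-C6 drops to a single bond. Where are the stereocentres? At C9 and C6, each now bonded to four different partners and drawn with a definite configuration.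

A reaction energy is the difference between the separate, relaxed molecules of the two sides; one set of geometries, optimised at B3LYP-D3(BJ)/def2-SVP, serves both levels; all energies are electronic energies in the gas phase. The reaction energy of this step is -66.7 kcal/mol at M06-2X/def2-TZVP, -70.8 kcal/mol at ωB97M-V/def2-TZVP: the reaction energy shifts by -4.1 kcal/mol. Over 323 counted steps of this class, the median shift is -3.4 kcal/mol and eight of ten fall between -4.1 kcal/mol and -2.9 kcal/mol; this step, one of those counted, lies at the lower end of that span. With a further step of this class in hand, the reaction energy at ωB97M-V/def2-TZVP is estimated as the one at M06-2X/def2-TZVP less 3.4 kcal/mol; 0.7 kcal/mol is the margin (how far that span reaches from its median); that margin is on the change of level alone. For this step the rule yields -66.7 kcal/mol less 3.4 kcal/mol, that is -70.1 kcal/mol; at ωB97M-V/def2-TZVP the calculation gives -70.8 kcal/mol, a gap of 0.7 kcal/mol, inside the margin.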